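`O=[N+]([O-])c1cccc(/[CH:8]=[CH:2]/[CH2:1][SiH3:3])c1`

Si3-C8 has to form and Si3-C1 has to break in the reaction `O=[N+]([O-])c1cccc(/[CH:8]=[CH:2]/[CH2:1][SiH3:3])c1>>O=[N+]([O-])c1cccc([C@H:8]([CH:2]=[CH2:1])[SiH3:3])c1`. The step drawn here, read from left to right, is a 1,3-silyl shift of an allylsilane.

The reactant, `O=[N+]([O-])c1cccc(/[CH:8]=[CH:2]/[CH2:1][SiH3:3])c1`, is a benzene ring with two substituents that stand meta to each other: a nitro group and a three-carbon chain. The chain runs from C8, the carbon attached to the ring, through C2 to C1. C8 and C2 each bear one hydrogen and are joined by a double bond, drawn trans, with the ring on C8 and C1 on C2 at opposite sides of it. C1 is a methylene carbon, with two hydrogens, and it holds Si3, which bears three hydrogens and has no other substituent. Two carbons lie between C1 and the ring. In the nitro group the nitrogen carries a formal positive charge and one oxygen a formal negative charge, and the molecule is neutral overall. Neither that group nor the ring holds a bond that changes in this step.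

Si3-C1 breaks and Si3-C8 forms, so the silicon exchanges one carbon partner for another and keeps its three hydrogens. C2 remains between C1 and C8 and keeps its hydrogen. C2-C8 drops to a single bond, and C1-C2 rises to a double bond. The product, `[CH2:1]=[CH:2][C@H:8]([SiH3:3])c1cccc([N+](=O)[O-])c1`, has its new double bond at the end of the chain, with C1 now a methylene end. C8 now bears the silyl group, the ring, its hydrogen and C2: four different substituents, which make it a stereocentre, drawn with one configuration.

Geometries from B3LYP-D3(BJ)/def2-SVP; on them electronic energies in the gas phase, barriers from the reactant at its lowest located minimum. This step's barrier is 44.7 kcal/mol at M06-2X/def2-TZVP and 46.8 kcal/mol at ωB97M-V/def2-TZVP: it moves by +2.1 kcal/mol. Its class, 138 steps computed alike, has a median of +1.5 kcal/mol for that change, with eight of ten from +1.1 kcal/mol to +2.0 kcal/mol: this step lies over the upper end of that span. Add the class's median to a barrier at M06-2X/def2-TZVP: in eight of ten or more of these steps the sum lay within 0.5 kcal/mol of the barrier at ωB97M-V/def2-TZVP; on a next step of the class allow for as much. This step's own sum, 46.2 kcal/mol, misses its barrier at ωB97M-V/def2-TZVP by 0.6 kcal/mol: more than the allowance; without the median added the miss is 2.1 kcal/mol; this step is itself among the 138 steps counted.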